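Question: given `C#[C:8]/[N:3]=[C:9](/N)[NH:1]C>>C#[C:8][NH:1]C.N[C:9]#[N:3]`, how are N1-C8, N3-C8 and N1-C9 made and broken, and what barrier does the step carry? The bonds that change in this step: a carbon-nitrogen bond forms, two carbon-nitrogen bonds break and a carbon-nitrogen double bond becomes a triple bond; the members of its class, steps that start from one molecule, drawn from a public data set and recomputed here, share this pattern. In the steps of one class the same bonds change and the same ones share an atom; the members have at most 9 non-hydrogen atoms. The reactant `C#[C:8]/[N:3]=[C:9](/N)[NH:1]C` is one open-chain molecule built round C9, which carries three nitrogen atoms: N3 by a double bond, N1 and an amino group by single bonds. Besides C9, N3 bears one further atom, C8, the inner carbon of an ethynyl group, whose triple bond runs to a terminal carbon with one hydrogen. Besides C9, N1 bears one hydrogen and a methyl group. The chain C8, N3, C9, N1 holds all the reacting atoms, and at the saddle point these four atoms form a ring of four atoms. N1-C8 forms, N3-C8 breaks, N1-C9 breaks, and C9-N3 rises to a triple bond. The one molecule gives two: `C#[C:8][NH:1]C`, in which N1 now bears the ethynyl group through C8, and `N[C:9]#[N:3]`, in which C9 now bears N3 as the nitrogen of a cyano group and keeps the amino group as its one other neighbour. Barriers from the minimum at the reactant end of the path, in electronic energy, in the gas phase, on geometries optimised at B3LYP-D3(BJ)/def2-SVP. At B3LYP-D3(BJ)/def2-SVP this step's barrier is 89.8 kcal/mol, at ωB97M-V/def2-TZVP 87.3 kcal/mol: a move by -2.5 kcal/mol. Eight of ten of the 36 steps of its class computed alike show a move between -4.3 kcal/mol and +1.8 kcal/mol, with a median of -2.5 kcal/mol: this step lies inside that span. The class's median move, -2.5 kcal/mol, is smaller than the allowance, so it is the allowance that counts; for a next step computed alike expect the barrier at ωB97M-V/def2-TZVP within 4.3 kcal/mol of its barrier at B3LYP-D3(BJ)/def2-SVP plus the class's median: eight of ten or more of the counted steps lay inside. On this step itself the barrier at B3LYP-D3(BJ)/def2-SVP lies 2.5 kcal/mol from the one at ωB97M-V/def2-TZVP; the median added brings it to 87.3 kcal/mol, 0.0 kcal/mol away: within the allowance. The 36 steps counted include this step.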